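How high is the barrier for this step? Let us put it on the board, a ketone fused to pyridine meeting a ruthenium hydride: `c1cc2c(cn1)[C:6](=[O:3])CCC2.[RuH:5]<-1<-2<-3<-4<-5<-6([N](S(=O)(=O)c7ccc(C)cc7)CC[NH2:4]6)<-[c]6(C)[cH]1[cH]5[c]2([cH]3[cH]64)C(C)C>>c1cc2c(cn1)[C@H:6]([OH:3])CCC2.[Ru:5]<-1<-2<-3<-4<-56([N](CC[NH:4]6)S(c6ccc(cc6)C)(=O)=O)<-[c]6([cH]1[cH]2[c]3(C(C)C)[cH]4[cH]56)C`. The change drawn is a transfer of two hydrogens, one from ruthenium and one from nitrogen, to a carbonyl group. We read the metal first. In the starting complex Ru5 holds cymene and a tosylated ethylenediamine; Ru5 also carries H5, and N4 of the diamine carries H4. OrbMol v2 (a neural network potential) produced both energies and geometries. On the partner, C6 bears O3 and sits in a carbocycle fused to the pyridine ring. As the drawing has it, C6-H5 and O3-H4 form while Ru5-H5 and N4-H4 break. The two molecules form one complex at the start and at the end.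

The forecaster had the drawing, the kind of step, the method and a note on the starting form, and no number. The forecaster judged H5 hydridic and H4 acidic, with the sulfonyl group drawing electrons out of the chelate, and it took the start for a hydrogen-bonded complex between N4-H4 and O3. It expected a single cyclic passage in which the hydride led and the proton lagged a little. It reasoned that the fused pyridine ring made C6 a notably electrophilic carbon, which would lower the barrier and move the saddle point earlier, and that the electron-poor ring would add a modest attraction to the cymene hydrogens. With the partners already pre-organised, it judged that little penalty remained and expected a low barrier. It pictured the end as an unsaturated metal amide, helped by nitrogen donation into the metal and by the sulfonyl group, with the new alcohol still hydrogen-bonded to N4. It weighed the gain of turning a carbonyl into an alcohol against the lost metal-hydride bond, let the activated ketone tip the balance a little, and still placed the net change slightly uphill. For the saddle point it expected the bond from Ru5 to H5 stretched only modestly and H5 still far from C6, a fairly early, hydride-led transfer.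

Now we look at the transition state itself. At the saddle point the hydride lies nearer to carbon than to the metal but still bridges both, and the proton is on the move. We write the distances on the board, beginning with the hydride. C6-H5 is 1.23 Å at the transition state, and for C6-H5 at the saddle the guess was 1.60 Å, 0.37 Å too long. Ru5-H5 reads 1.98 Å in the transition state; for Ru5-H5 at the saddle point the forecast came to 1.72 Å, 0.26 Å too short. Then we turn to the proton. O3-H4 measures 1.34 Å at the saddle, and at the saddle point N4-H4 measures 1.16 Å. Next we check the angles along both transfers. At the transition state the angle N4-H4-O3 comes to 168°, and the angle Ru5-H5-C6 measures 150° at the saddle. Then comes the frame around them. At the saddle point O3-C6 stands at 1.32 Å, and at the transition state Ru5-N4 measures 2.09 Å. Before any energy, we note what the geometry leaves open. No bond lengths are given for the start and the end, as too few were checked. The aromatic ring on C6 faces the ring ligand of Ru5, and the opposite arrangement was not computed. The path runs through to the alcohol, and it is less sure that no ion pair, with the hydride alone moved, lies on the way behind a saddle point of its own.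

OrbMol v2 aims to copy ωB97M-V/def2-TZVPD; a small network taught at that level on similar steps corrected the electronic energies. We turn to the energy column. Barriers count from the first minimum, as gas-phase electronic energy. The path crests at a saddle point 19.2 kcal/mol above the start. The start is one located arrangement of the partners, in one conformer, which need not be the lowest. For the barrier the forecast came to 7.0 kcal/mol, 12.2 kcal/mol too low. The end lies 5.4 kcal/mol above the start, and the guess for the end minus the start, 2.0 kcal/mol, ended up 3.4 kcal/mol too low. The end then faces an activation barrier of 13.8 kcal/mol for the way back. Electronic energies hold no zero-point energy, while a hydrogen moves in this step. Just this one step of the cycle was calculated.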